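`COC(=O)C[N:1]=[N+:6]=[N-:4].O=[N+]([O-])c1ccc([N:7]=[C:9]=O)cc1`

Bonds to make: N1-C9 and N4-N7, both new in `COC(=O)C[N:1]=[N+:6]=[N-:4].O=[N+]([O-])c1ccc([N:7]=[C:9]=O)cc1>>COC(=O)C[n:1]1[n:6][n:4][n:7](-c2ccc([N+](=O)[O-])cc2)[c:9]1=O`. As drawn, from left to right, this step is a 1,3-dipolar cycloaddition of an organic azide to an isocyanate. Partner A is `COC(=O)C[N:1]=[N+:6]=[N-:4]`, which bears N1, N4 and N6, and partner B is `O=[C:9]=[N:7]c1ccc([N+](=O)[O-])cc1`, which bears N7 and C9. Reading the drawing: N6 is the central, formally positive nitrogen, with N1 and N4 at either end of the chain, and N4 carries the formal negative charge. N1 holds a methylene end that bears the ester group. N7 holds the benzene ring with the nitro group, and C9 is the carbon double-bonded to both N7 and oxygen. The product contains a new five-membered ring with a carbonyl group.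

Open questions for the saddle point: how long are the new bonds there, do they grow at one pace, and what happens to the old bonds in the chain and at C9? At the saddle point the reacting atoms form a ring of five atoms, with 1.68 Å for N1-C9 and 2.42 Å for N4-N7 at the transition state. The product end of the path has an N1-C9 distance of 1.39 Å at the product end of the path and an N4-N7 distance of 1.37 Å.

Now for bond orders, a note to self: by bond order is meant the Wiberg bond order in the IAO basis, by charge the IAO charge, at B3LYP-D3(BJ)/def2-SVP. Comparing the new bonds, the bond order of N4-N7 at the transition state, 0.17, is smaller than that of N1-C9, 0.61. N1-C9 has covered 56% of the way to its product bond order at the transition state, while N4-N7 has covered 15% of the way to its product bond order. Along the path N1-C9 changes before N4-N7, and along the path the bonds change in one stage. The old bonds stand at a bond order of 1.32 for N1-N6 at the transition state, a bond order of 2.32 for N6-N4 and a bond order of 1.55 for C9-N7. Where on the path does this point lie? The transition state is early.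

Which way does electron density move between the two molecules? Partner A has given up 0.38 e of charge at the transition state, and partner B has taken up 0.38 e of charge at the transition state.

Last, the energies. Unless the sentence names something else, read every energy as enthalpy at ωB97M-V/def2-TZVP on geometries from B3LYP-D3(BJ)/def2-SVP in the gas phase and every barrier as measured from the separated molecules. The climb comes out as a 17.9 kcal/mol barrier in enthalpy above the separated molecules at ωB97M-V/def2-TZVP//B3LYP-D3(BJ)/def2-SVP in the gas phase. Where does the step end? The calculation arrives at a reaction energy of -29.3 kcal/mol in enthalpy between the separate, relaxed molecules of the two sides at ωB97M-V/def2-TZVP//B3LYP-D3(BJ)/def2-SVP in the gas phase.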